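The bonds to be made and broken in `C[N:7]1[C:6](=O)[CH2:5][C@@H:2]1c1ccoc1>>C[N:7]=[C:6]=O.c1cc([CH:2]=[CH2:5])co1` lie among four ring atoms: C5-C6 and C2-N7 break, and no atom gains a bonding partner it lacked in the reactant. The step drawn here, read from left to right, is a [2+2] cycloreversion of a beta-lactam to an alkene and an isocyanate. The reactant `C[N:7]1[C:6](=O)[CH2:5][C@@H:2]1c1ccoc1` has a four-membered lactam ring built from N7, C6, C5 and C2. N7 is the ring nitrogen; it carries a methyl group and is bonded to the carbonyl carbon C6 and to C2. C6 bears the carbonyl oxygen and links N7 to C5, a methylene carbon. C2 bears one hydrogen and a furan ring, joined through the ring carbon one atom removed from the furan oxygen, and it is the one stereocentre as drawn. The two ring bonds that are lost lie opposite each other, and the ring opens into two fragments: N7 with C6, and C2 with C5. In `C[N:7]=[C:6]=O`, methyl isocyanate, N7-C6 rises to a double bond, and C6 now bears two double bonds, one to N7 and one to oxygen. In `[CH2:5]=[CH:2]c1ccoc1`, a vinylfuran, C5-C2 rises to a double bond; C5 is now a terminal methylene carbon, and the stereocentre at C2 is gone. Geometries from B3LYP-D3(BJ)/def2-SVP; on them electronic energies in the gas phase, barriers from the reactant at its lowest located minimum. -0.2 kcal/mol: by so much this step's barrier moves from B3LYP/def2-SVP, 46.7 kcal/mol, to B3LYP-D3(BJ)/def2-SVP, 46.5 kcal/mol. The 43 steps of its class computed alike show 0.0 kcal/mol in the median for that change, eight of ten between -0.4 kcal/mol and +0.3 kcal/mol: this step lies inside that span. The class's median move is small, 0.0 kcal/mol, so it is the allowance that counts; for a next step of this class computed alike, add the class's median to its barrier at B3LYP/def2-SVP and allow 0.4 kcal/mol either way for the barrier at B3LYP-D3(BJ)/def2-SVP: it held in eight of ten or more of these steps. Left as it stands, this step's 46.7 kcal/mol at B3LYP/def2-SVP lies 0.2 kcal/mol from its barrier at B3LYP-D3(BJ)/def2-SVP; with the median added the sum reads 46.7 kcal/mol and misses by 0.2 kcal/mol: within the allowance. This step is itself among the 43 steps counted.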